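The question is which bonds have to be made and broken between the labelled atoms in `C[c:1]1[n:6][n:4](-c2cccc(-c3ccoc3)c2)[c:2](=O)[o:5]1>>C[C:1]#[N+:6][N-:4]c1cccc(-c2ccoc2)c1.O=[C:2]=[O:5]`, and how the computed barrier of this step stands within its class. The step drawn here, read from left to right, is a loss of carbon dioxide from a 1,3,4-oxadiazol-2(3H)-one to a nitrile imine.

Two bonds break, C1-O5 and N4-C2, and the drawing shows no new bond between atoms that were apart. The reactant `C[c:1]1[n:6][n:4](-c2cccc(-c3ccoc3)c2)[c:2](=O)[o:5]1` is a five-membered ring with the atoms C1, N6, N4, C2 and O5 in sequence, and O5 closes back onto C1. The two cuts divide this ring into a chain of three atoms, C1, N6 and N4, and a unit of two atoms, C2 and O5. C1 carries a methyl group and is double-bonded to N6. N4 carries the aryl group, a benzene ring with a furan ring at its meta position, bound through a beta carbon of the furan. C2 carries an exocyclic oxygen as a carbonyl group. The unit of C2 and O5 leaves with that oxygen as carbon dioxide, `O=[C:2]=[O:5]`, in which C2-O5 rises to a double bond. The chain of three atoms is the nitrile imine `C[C:1]#[N+:6][N-:4]c1cccc(-c2ccoc2)c1`, in which C1-N6 is drawn as a triple bond, N6 bears the formal positive charge and N4 bears the formal negative charge.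

Barriers are heights above the reactant at its lowest located minimum; the barriers told here are electronic energies, all at B3LYP-D3(BJ)/def2-SVP; a solvent model enters by single points alone, on the geometries optimised in the gas phase. For this step the calculation gives a barrier of 54.0 kcal/mol in the gas phase and of 51.9 kcal/mol in a conductor-like polarizable continuum model of toluene; the shift with the change of medium is -2.1 kcal/mol. Across the 111 steps counted in this class, the median of the shifts is -2.1 kcal/mol, and -2.8 kcal/mol to -1.4 kcal/mol is the span of eight in ten; this step is one of the counted; it lies within that span. Turning to a further step of this class, the estimate of the barrier in the conductor-like model of toluene is the value in the gas phase less 2.1 kcal/mol; the margin that goes with the estimate is 0.7 kcal/mol, the span's greatest distance from the median; such a margin leaves the continuum model's own error aside. Put to this step, the rule gives 54.0 kcal/mol less 2.1 kcal/mol, or 51.9 kcal/mol: to the tenth the barrier computed in the conductor-like model of toluene; the barrier in the gas phase, left as it is, lies 2.1 kcal/mol from the value computed in the conductor-like model of toluene.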